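Can you walk me through what happens when this diazo compound meets this alkyne, from one end of the path to the other?

Gladly. We start from the drawing, which is the whole reaction with its reacting atoms labelled: `CC[C:3](C(=O)OC)=[N+:8]=[N-:5].c1cc([C:1]#[CH:4])co1>>CC[C@@:3]1(C(=O)OC)[N:8]=[N:5][CH:4]=[C:1]1c1ccoc1`.

In the diazo compound, `CC[C:3](C(=O)OC)=[N+:8]=[N-:5]`, C3 carries an ethyl group and a methyl ester group, and it is double-bonded to N8. N8 bears the positive formal charge and is double-bonded in turn to N5, the terminal nitrogen, which bears the negative one. In the alkyne, `c1cc([C:1]#[CH:4])co1`, C1 and C4 are joined by the triple bond. C1 carries a furan ring, and C4 carries a single hydrogen.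

The product, `CC[C@@:3]1(C(=O)OC)[N:8]=[N:5][CH:4]=[C:1]1c1ccoc1`, holds a new ring of five atoms in addition to the furan ring. Two bonds form, C3-C1 and N5-C4. So C3 ends up joined to the carbon with the furan ring, and N5 to the carbon with the hydrogen. C3 keeps both its ethyl group and its ester group. C3-N8 drops to a single bond. C1-C4 is a triple bond in the alkyne and a double bond in the ring.

The step drawn here, read from left to right, is a 1,3-dipolar cycloaddition of a diazo compound to an alkyne.

For the energies ahead, unless the sentence names something else, read every energy as electronic energy at B3LYP-D3(BJ)/def2-SVP in the gas phase and every barrier as measured from the complex of the two partners. Likewise, by bond order is meant the Wiberg bond order in the IAO basis, by charge the IAO charge.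

Now keep your eye on C3-C1 and N5-C4 as we walk along the path. Once 3% of the stretch of the path in which the bonds change lies behind, the electronic energy at B3LYP-D3(BJ)/def2-SVP in the gas phase has come to 13.5 kcal/mol above the complex of the two partners; C3-C1 measures 2.67 Å (bond order 0.05), N5-C4 measures 2.48 Å (0.07).

Where does the transition state lie? The transition state comes at 35% of the stretch of the path in which the bonds change.

How high does it stand? The calculation gives a barrier of 22.7 kcal/mol at B3LYP-D3(BJ)/def2-SVP in the gas phase, in electronic energy, above the complex of the two partners. Beside it stands a barrier of 25.0 kcal/mol at ωB97M-V/def2-TZVP//B3LYP-D3(BJ)/def2-SVP in the gas phase, in electronic energy, above the complex of the two partners.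

How far have the two forming bonds changed there? At the transition state the two forming bonds stand, on average, at 29% of their change in bond order; under 40% counts as early and over 60% as late, so it is early; the per cent of the stretch measures something else, the place on the way.

In the optimised structure of the transition state the reacting atoms form a ring of five atoms, and the carbonyl group on C3 is s-trans: its oxygen lies on the side of its bond to C3 away from the double bond C3-N8. The path runs in one stage.

Now return to C3-C1 and N5-C4 on the other side of the transition state. Once 51% of the stretch of the path in which the bonds change lies behind, the electronic energy at B3LYP-D3(BJ)/def2-SVP in the gas phase has come to 18.3 kcal/mol above the complex of the two partners; C3-C1 measures 2.16 Å (bond order 0.46), N5-C4 measures 1.92 Å (0.60).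

At 51% of that stretch the path is not yet at its end: the energy there lies 58.7 kcal/mol above the minimum at the product end of the path. For the whole step the calculation gives a reaction energy of -40.4 kcal/mol at B3LYP-D3(BJ)/def2-SVP in the gas phase, in electronic energy, between the minima at the two ends of the path.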